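Two bonds have to be made in `Clc1cccc([C:8]#[N+:5][O-:3])c1.C/[CH:6]=[CH:1]\C=O>>C[C@H:6]1[C:8](c2cccc(Cl)c2)=[N:5][O:3][C@H:1]1C=O`, C8-C6 and O3-C1, and no pair of atoms has to come apart. On the left, the nitrile oxide carries its chlorophenyl ring on C8, and the chain runs from C8 through N5 to O3, with a formal plus on N5 and a formal minus on O3. The other molecule is an unsaturated aldehyde: C6 bears the methyl group, C1 bears the aldehyde group, and the two groups are drawn cis across the double bond C6-C1.

Now the right-hand side. The product has a five-membered ring with one nitrogen and one oxygen in it. Going round that ring from the carbon with the chlorophenyl group, the atoms are C8, N5, O3, C1 and C6. C6-C1 drops to a single bond. C8-N5 is drawn triple on the left and double on the right.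

The step drawn here, read from left to right, is a 1,3-dipolar cycloaddition of a nitrile oxide to an alkene.

What I want to know before I set this up is how high the barrier is and how the two new bonds get made. Here the level is B3LYP-D3(BJ)/def2-SVP in the gas phase, energies are told in electronic energy and a barrier is measured from the complex of the two partners, save where something else is named. By bond order is meant the Wiberg bond order in the IAO basis.

How high is the barrier? The climb comes out as a barrier of 17.0 kcal/mol in electronic energy above the complex of the two partners at B3LYP-D3(BJ)/def2-SVP in the gas phase. Beside it stands a barrier of 19.9 kcal/mol in electronic energy above the complex of the two partners at ωB97M-V/def2-TZVP//B3LYP-D3(BJ)/def2-SVP in the gas phase.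

Where along the path does the transition state lie? 33% of the stretch of the path in which the bonds change lies before the transition state. Judged by how far the bond changes have come at the transition state, 28% on average (under 40% early, over 60% late), the transition state is early; the per cent of the stretch says where it lies on the way, which is another measure. In the transition state the reacting atoms form a ring of five atoms. It is s-cis: the non-reacting carbonyl group on C1 has its oxygen on the same side of its bond to C1 as the double bond C6-C1.

With two new bonds to make, do they change together or one after the other? Along the path C8-C6 changes before O3-C1. C8-C6 reaches half of its change at 42% of the stretch of the path in which the bonds change, and O3-C1 reaches half of its change at 61% of that stretch. Along the path the bonds change in one stage.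

Turn to C8-C6 and O3-C1 themselves: the point at 51% of the stretch of the path in which the bonds change has an electronic energy at B3LYP-D3(BJ)/def2-SVP in the gas phase of 12.6 kcal/mol above the complex of the two partners, with 1.90 Å for C8-C6 (bond order 0.63), 2.22 Å for O3-C1 (0.36). C8-C6 and O3-C1 are again the bonds to read: the point at 98% of that stretch has an energy of -19.7 kcal/mol, with 1.55 Å for C8-C6 (bond order 0.96), 1.59 Å for O3-C1 (0.83).

The point at 98% of that stretch is not the path's end: its energy stands 8.5 kcal/mol above the minimum at the product end of the path. The calculation gives a reaction energy that comes to -28.2 kcal/mol in electronic energy between the minima at the two ends of the path at B3LYP-D3(BJ)/def2-SVP in the gas phase. This step's reaction energy is better taken from ωB97M-V/def2-TZVP, which on the same geometries gives -39.5 kcal/mol.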